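Question: what does the double hydrogen transfer from `CC` to `NON=O` cost, and what does its transition state look like, when a forecast from the structures alone is set against the calculation?

The forecaster could see the drawn structures, the list of bonds that change, the method and the medium. It could see no energy, no distance and no bond order. The whole step is `[CH3:1][CH3:5].NO[N:8]=[O:3]>>[CH2:1]=[CH2:5].NO[NH:8][OH:3]`. Partner A is `[CH3:1][CH3:5]`, which bears C1, H1, C5 and H5, and partner B is `NO[N:8]=[O:3]`, which bears O3 and N8. As drawn, C1-H1 breaks and C5-H5 breaks, while H1-N8 forms and H5-O3 forms. The carbon-carbon bond C5-C1 rises to a double bond, and N8-O3 drops to a single bond. The reacting atoms C1, C5, H5, O3, N8 and H1 make up a ring of six atoms at the transition state.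

From this the forecaster reasoned as follows. It expected the cost to come from stretching two strong, unactivated bonds from carbon to hydrogen in the same event. The forecaster thought that the new pi bond between the carbons would repay only part of that cost. It judged the step as a whole to be roughly thermoneutral, and it therefore expected a barrier set by the stretching itself. On the geometry, the forecaster argued that the hydrogen going to oxygen would make the stronger bond and should be the more advanced transfer. C5-H5 should then be clearly stretched, while H1-N8 was expected to be still long. With a thermoneutral step the forecaster concluded that the transition state would be central.

Now the calculation, geometry to begin with. The path runs in one stage. On the nitrogen side the optimised saddle point has an H1-N8 distance of 1.15 Å at the transition state, against an H1-N8 distance of 1.03 Å at the product end of the path. The blind forecast of 1.40 Å for H1-N8 at the transition state was 0.25 Å too long. The bond that gives up this hydrogen stands at a C1-H1 distance of 1.54 Å, having started from a C1-H1 distance of 1.10 Å at the reactant end of the path. On the oxygen side the same structure shows a C5-H5 distance of 1.31 Å at the transition state and an H5-O3 distance of 1.29 Å. For the carbon end of that pair, the forecast of 1.38 Å for C5-H5 was 0.07 Å too long, which counts as a hit.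

Next comes the energy, and a convention is needed for it: the level is ωB97M-V/def2-TZVP//B3LYP-D3(BJ)/def2-SVP in the gas phase and the energies are given in electronic energy, unless something else is named; a barrier is counted from the complex of the two partners. For the height of the saddle point, the barrier in electronic energy above the complex of the two partners in the gas phase, always with the saddle point and the minima on both sides as optimised at B3LYP-D3(BJ)/def2-SVP, comes to 52.6 kcal/mol at B3LYP-D3(BJ)/def2-SVP, 57.9 kcal/mol at M06-2X/def2-TZVP and 60.4 kcal/mol at ωB97M-V/def2-TZVP. As to that height, the blind forecast of 50.0 kcal/mol for the barrier in electronic energy above the complex of the two partners at ωB97M-V/def2-TZVP//B3LYP-D3(BJ)/def2-SVP in the gas phase was 10.4 kcal/mol too low. The two ends of the path are separated by a 25.9 kcal/mol reaction energy in electronic energy between the minima at the two ends of the path at ωB97M-V/def2-TZVP//B3LYP-D3(BJ)/def2-SVP in the gas phase. At this level and between these minima, the step is more uphill than the roughly thermoneutral one that the forecaster expected. Splitting the saddle point into its two partners yields 66.4 kcal/mol of electronic energy to distort partner A into its transition-state shape at B3LYP-D3(BJ)/def2-SVP in the gas phase. The other partner needs 20.3 kcal/mol of electronic energy to distort partner B into its transition-state shape at B3LYP-D3(BJ)/def2-SVP in the gas phase. Against these stands an electronic interaction energy of -37.7 kcal/mol between the two distorted partners at the transition state at B3LYP-D3(BJ)/def2-SVP in the gas phase.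

What remains is how far each bond has come at the saddle point. Here by bond order is meant the Wiberg bond order in the IAO basis, by charge the IAO charge, at B3LYP-D3(BJ)/def2-SVP. On the nitrogen side, H1-N8 has covered 74% of the way to its product bond order at the transition state, and C1-H1 has covered 75% of the way to its product bond order. On the oxygen side, H5-O3 has covered 48% of the way to its product bond order, and C5-H5 has covered 51% of the way to its product bond order. Between the two new bonds, H1-N8 is further along than H5-O3 at the transition state. The forecaster's guess that the transfer to oxygen would be the more advanced therefore does not hold. Over the whole ring, the four forming and breaking bonds have made 62% of their change in bond order on average at the transition state. Regarding the place of the saddle point on the path, the blind forecast that the transition state would be central does not hold: the transition state is late.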